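Two reactions to keep straight, the isopropyl member `Cl/[CH:8]=[CH:4]/[CH:7]=[CH2:2].CC(C)[CH:3]=[O:9]>>CC(C)[C@@H:3]1[CH2:2][CH:7]=[CH:4][C@H:8](Cl)[O:9]1` and the cyclopropyl member `Cl/[CH:8]=[CH:4]/[CH:7]=[CH2:2].C1CC1[CH:3]=[O:9]>>Cl[C@H:8]1[CH:4]=[CH:7][CH2:2][C@@H:3](C2CC2)[O:9]1`.

The two reactions drawn here belong to one class: read from left to right, each is a hetero-Diels-Alder reaction of a diene with a heterodienophile.

What stays the same in both: the diene, a four-carbon chain running C2, C7, C4, C8, with double bonds at C2-C7 and C4-C8, a methylene end at C2 and a chlorine on C8, drawn trans to C7. The other partner always reacts through an aldehyde, with C3 double-bonded to O9. Note to self, the bond changes are identical in both reactions. Two bonds form: C2-C3 joins the methylene end of the diene to the aldehyde carbon, and C8-O9 joins the chlorine-bearing end to the aldehyde oxygen. C3-O9 drops to a single bond, as do C2-C7 and C4-C8, and C7-C4 rises to a double bond. The one thing changed is the group on C3, and C3 is itself an atom that gains a bond. In the isopropyl member that group is a branched three-carbon unit attached through its middle carbon; in the cyclopropyl member it is a three-membered carbon ring attached through one ring carbon. Each product is a six-membered ring of five carbons and one oxygen, O9, C3, C2, C7, C4 and C8, with the chlorine on C8 and the isopropyl or cyclopropyl group on C3, the two carbons flanking O9.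

The barriers are given in electronic energy, in the gas phase; one set of geometries, from B3LYP-D3(BJ)/def2-SVP, serves both levels; both members' barriers are counted from the separated molecules; which barrier is the lower is said only for gaps over 1.0 kcal/mol.

For the isopropyl member the barrier at B3LYP/def2-SVP is 29.5 kcal/mol, for the cyclopropyl member it is 31.4 kcal/mol; the gap is 1.9 kcal/mol, and the lower barrier is the isopropyl member's.

At B3LYP-D3(BJ)/def2-SVP the barrier is 20.9 kcal/mol for the isopropyl member and 23.8 kcal/mol for the cyclopropyl member; between the two lies a gap of 2.9 kcal/mol, the isopropyl member being the lower.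

From B3LYP/def2-SVP to B3LYP-D3(BJ)/def2-SVP the isopropyl member's barrier moves by -8.6 kcal/mol and the cyclopropyl member's by -7.6 kcal/mol; the cyclopropyl member's barrier less the isopropyl member's makes a gap of +1.9 kcal/mol before the change and of +2.9 kcal/mol after, a move of 1.0 kcal/mol.

For the 509 pairs counted in this class, which 516 reactions make up, the same change of level moves a barrier by 7.2 kcal/mol in the median and a pair's gap by 0.3 kcal/mol, sizes without sign; eight of ten gaps move by 0.8 kcal/mol or less; 349 of the pairs have a gap that is called at B3LYP/def2-SVP: at B3LYP-D3(BJ)/def2-SVP the order is kept in 322 of these, turned round in 2 and too close to call in 25; this pair is among those counted.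

Turning to a further pair of the class, what the gap is at B3LYP/def2-SVP serves as the estimate at B3LYP-D3(BJ)/def2-SVP, and eight of ten stay within 0.8 kcal/mol of that; the barriers themselves move at least twice as far: 7.2 kcal/mol in the median against 0.3 kcal/mol; these numbers are on the change of level alone, not on how true either level is.

Here the gap moves by 1.0 kcal/mol, which is beyond the allowance of 0.8 kcal/mol; the order of the two holds, with the isopropyl member the lower at B3LYP/def2-SVP as at B3LYP-D3(BJ)/def2-SVP.

How often such an estimate holds was counted on some computed cases of the class; for further cases it may hold less often.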